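Notes to self on this rearrangement, starting from the drawing. The reactant is `[H]/[N:3]=[CH:5]/[CH:2]=[N:6]\[C:9](C)(N)[C:8](=O)O`. C9 is a quaternary carbon: it bears a methyl group, an amino group, the imine nitrogen N6 and the carboxyl carbon C8. N6 is double bonded to C2, C2 is single bonded to C5, and C5 is double bonded to the terminal nitrogen N3, which carries a hydrogen. The product is `C/[C:9](N)=[N:6]\[CH:2]1[NH:3][CH:5]1[C:8](=O)O`. In it C2, N3 and C5 make a three-membered ring, the carboxyl group sits on C5, and C9 keeps its methyl and amino groups.

Bond bookkeeping from the drawings. C8-C5 forms and C2-N3 forms. C9-C8 breaks. C9-N6 rises to a double bond. C2-N6 drops to a single bond, and C5-N3 drops to a single bond. The reacting atoms make a ring of six atoms at the transition state.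

What one would expect without numbers, as a forecaster argued it. The forecaster reasoned that the lone pair on N3 should lie close to C2, so ring closure would be the natural opening move. It reasoned that this push would send electron density toward N6, which would then expel the carboxyl group from C9. The forecaster therefore expected C2-N3 to change before C8-C5. The forecaster pictured a single saddle point that would be followed by a second stage, in which the carboxyl migration would finish. With the ring partly made and the migration still going, the transition state was expected to be central. The barrier should be high, the forecaster argued, because a small ring would be built, a carbon-carbon bond at a quaternary centre would be cut, and the carboxyl group would have to travel across the backbone.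

Now the computed path, reactant end to product end. Conventions, so I do not mix things up later: energies are given in electronic energy at B3LYP-D3(BJ)/def2-SVP in the gas phase, unless something else is named, and a barrier is counted from the minimum at the reactant end of the path. Also, charges are IAO charges and bond orders are Wiberg bond orders in the IAO basis.

The thing to check on the way up is where C8 stands between its old partner C9 and its new partner C5, and what the distance from N3 to C2 is at that moment. In the calculation, 26% into the stretch of the path in which the bonds change, the electronic energy at B3LYP-D3(BJ)/def2-SVP in the gas phase stands at 45.3 kcal/mol above the minimum at the reactant end of the path; C8-C5 is 2.02 Å long (bond order 0.33), C2-N3 is 2.36 Å long (0.05), C9-C8 is 2.15 Å long (0.37).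

Where is the top? The transition state comes at 33% of the stretch of the path in which the bonds change. The climb comes out as a 47.2 kcal/mol barrier in electronic energy above the minimum at the reactant end of the path at B3LYP-D3(BJ)/def2-SVP in the gas phase. Single points on the same geometries give a 53.1 kcal/mol barrier in electronic energy above the minimum at the reactant end of the path at ωB97M-V/def2-TZVP//B3LYP-D3(BJ)/def2-SVP in the gas phase. On the height: the blind forecast of 45.0 kcal/mol for the barrier in electronic energy above the minimum at the reactant end of the path at B3LYP-D3(BJ)/def2-SVP in the gas phase came out 2.2 kcal/mol too low.

How do the carboxyl shift and the ring closure stand relative to each other at the saddle point? At the transition state, C8-C5 is further along than C2-N3, and C9-C8 is further along than C2-N3 at the transition state. Located along the path, C8-C5 reaches half of its change at 33% of the stretch of the path in which the bonds change, whereas C2-N3 reaches half of its change at 73% of that stretch. Turning to the sequence: the blind forecast that C2-N3 would change before C8-C5 along the path does not hold: along the path C2-N3 lags behind C8-C5.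

The forecast that the transition state would be central holds: judged by how far the bond changes have come, the transition state is central.

Next to look at is the product end: whether the three-membered ring is closed there and where C8 has ended up relative to C9. For the end of the stretch the calculation finds that 99% into the stretch of the path in which the bonds change, the electronic energy at B3LYP-D3(BJ)/def2-SVP in the gas phase stands at 10.6 kcal/mol above the minimum at the reactant end of the path; C8-C5 is 1.51 Å long (bond order 0.94), C2-N3 is 1.63 Å long (0.83), C9-C8 is 2.81 Å long (0.00).

As for the profile as a whole, the blind forecast that the path would run in two stages does not hold: the path runs in one stage.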